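`[Pd:4]([Br:2])(<-[P:3](c1c(-c2c(OC)cccc2OC)cccc1)(C1CCCCC1)C1CCCCC1)[C@@H:6](C(OC)=O)[CH2:5]c1sc(cc1)/C=C1/C(=O)NC(S1)=O`

Our organic partner sits on palladium Pd4 through C6, the carbon that bears the methyl ester and a hydrogen. Next door, C5 holds H5, a second hydrogen and a thiophene ring. Both carbons flanking the thiophene sulfur are substituted: the first carries C5, and the other carries an alkene leading into a thiazolidinedione ring, whose nitrogen bears a hydrogen and sits between the carbonyls. That far end of the molecule stays untouched. Here is the step: `[Pd:4]([Br:2])(<-[P:3](c1c(-c2c(OC)cccc2OC)cccc1)(C1CCCCC1)C1CCCCC1)[C@@H:6](C(OC)=O)[CH2:5]c1sc(cc1)/C=C1/C(=O)NC(S1)=O>>[PdH:4]<-1([Br:2])(<-[CH:5](=[CH:6]1C(=O)OC)c1sc(cc1)/C=C1\SC(=O)NC1=O)<-[P:3](C1CCCCC1)(C1CCCCC1)c1ccccc1-c1c(cccc1OC)OC`. What happens here is a beta-hydride elimination at palladium. For the numbers below, keep their origin in view. The energies and geometries were obtained with OrbMol v2, which is a neural network potential. Now read the metal. At the start Pd4 bears a dimethoxybiphenylyl dicyclohexylphosphine and bromide. In the drawing Pd4-H5 forms while C5-H5 breaks; C5 joins Pd4 as part of the bound alkene. The ester stays on C6 and the thiophene stays on C5 from start to end.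

The drawing leaves some matters open. Does H5 already touch the metal before the step begins? At the start H5 and C5 are held by Pd4 in an agostic contact, which the drawing leaves out. What stands opposite what on Pd4, and does anything reshuffle afterwards? On Pd4, C6 lies opposite P3 at the start and the former H5 opposite Br2 at the end, and no rearranged form was computed. How do the ester and the thiophene sit on the new alkene? At the end the two groups on the bound alkene stand on opposite sides of the double bond.

Now the shape at the three points, starting with the hydrogen on its way across. C5-H5 goes from 1.21 Å at the outset to 1.67 Å at the top, and Pd4-H5 is 1.55 Å at the top and 1.53 Å at the finish. Next come the carbons. Pd4-C5 is 2.29 Å at the outset and 2.25 Å at the top, and Pd4-C6 is 2.05 Å at the outset, 2.16 Å at the top and 2.31 Å at the finish. Inside the organic partner, the old single bond turns into the alkene. C6-C5 moves from 1.48 Å through 1.41 Å at the top to 1.36 Å. The remaining ligands on the metal shift along as well. Pd4-Br2 is 2.45 Å at the outset, 2.50 Å at the top and 2.54 Å at the finish, and Pd4-P3 moves from 2.36 Å through 2.31 Å at the top to 2.27 Å.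

For the energies, one correction comes first. OrbMol v2 aims to copy ωB97M-V/def2-TZVPD; a small network trained at this level on similar steps corrected the electronic energies. Now the footing for every figure. Barriers start from the starting minimum, in gas-phase electronic energy. Going forward, the step costs a 2.7 kcal/mol barrier. A single initial conformer lies behind the barrier. The end minus the start comes to -0.1 kcal/mol, and the two count as level. One barrier of the step, forward or back, lies near the method's error. A bookkeeping note: the electronic energies include no zero-point energy, while a hydrogen moves in this step. And a last frame for the whole note. This is one step of the cycle, from a complex treated as already formed.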